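The reactant `C[C:5]1=[CH:4][C:9](=O)[CH2:7]N1` is a five-membered ring that holds one nitrogen atom. C5 carries a methyl group and the ring nitrogen, and it is drawn with a double bond to C4. C4 bears one hydrogen and is joined to C9, the carbonyl carbon. C7 is a methylene group that stands between C9 and the nitrogen. In the product `C[C:5]1([CH:4]=[C:9]=O)N[CH2:7]1` the methylene carbon C7, the nitrogen and C5 make up a three-membered ring, while C4 and C9 hang from C5 as a side chain that ends in a cumulated carbon-carbon-oxygen unit. Reading one drawing against the other, C7-C9 breaks and C7-C5 forms. C5-C4 drops to a single bond, and C9-C4 rises to a double bond. The reacting atoms C5, C4, C9 and C7 form a ring of four atoms at the transition state.

From the structures alone a forecaster expected a costly step. The forecaster reasoned that conjugation between nitrogen, the double bond and the carbonyl group would be given up, that a small ring would be made, and that a reactive cumulene would replace a stabilised unit. It reasoned that the barrier should therefore exceed ordinary pericyclic values. The forecaster argued that so unfavourable a step should have a saddle point close to the product in shape. The forecaster thought that a saturated carbon could not be bound strongly to both ends of a three-carbon span at once. It expected the old bond of the methylene carbon to give way and the new one to be made afterwards. The forecaster also pictured a flat region between cleavage and closure, which would divide the path into two distinct stages.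

Two conventions are needed for the walk along the path: what follows is electronic energy at B3LYP-D3(BJ)/def2-SVP in the gas phase wherever nothing else is named, with each barrier counted from the minimum at the reactant end of the path, and charges are IAO charges and bond orders are Wiberg bond orders in the IAO basis. The place to look at the start is the methylene carbon and its two partners: at 2% of the stretch of the path in which the bonds change the electronic energy at B3LYP-D3(BJ)/def2-SVP in the gas phase is 19.4 kcal/mol above the minimum at the reactant end of the path, with C7-C5 at 2.28 Å (bond order 0.01), C7-C9 at 1.80 Å (0.82). What to watch next is the distance from C7 to each partner and the energy at the top of the profile. There, at 75% of that stretch the energy is 85.8 kcal/mol, with C7-C5 at 2.02 Å (bond order 0.55), C7-C9 at 2.70 Å (0.10). This point is the saddle point itself, and the climb comes out as a barrier of 85.8 kcal/mol in electronic energy above the minimum at the reactant end of the path at B3LYP-D3(BJ)/def2-SVP in the gas phase. A single-point energy on the same geometries yields a barrier of 87.8 kcal/mol in electronic energy above the minimum at the reactant end of the path at ωB97M-V/def2-TZVP//B3LYP-D3(BJ)/def2-SVP in the gas phase. On the height: the blind forecast of 55.0 kcal/mol for the barrier in electronic energy above the minimum at the reactant end of the path at B3LYP-D3(BJ)/def2-SVP in the gas phase was 30.8 kcal/mol too low. How do the two bonds of C7 share the stretch? C7-C9 reaches half of its change at 38% of the stretch of the path in which the bonds change, whereas C7-C5 reaches half of its change at 72% of that stretch. The blind forecast that C7-C9 would change before C7-C5 along the path holds: along the path C7-C5 lags behind C7-C9. As to where the saddle point lies, the forecast that the transition state would be late holds: judged by how far the bond changes have come, the transition state is late. Concerning the form of the path, the forecast that the path would run in two stages does not hold: along the path the bonds change in one stage.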